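The bonds to be made and broken carry their atom labels in the reaction as drawn, `C[C:1]#[N+:6][O-:5].COC[C:4]#[CH:8]>>COC[c:4]1[o:5][n:6][c:1](C)[cH:8]1`. The step drawn here, read from left to right, is a 1,3-dipolar cycloaddition of a nitrile oxide to an alkyne. In the nitrile oxide `C[C:1]#[N+:6][O-:5]`, C1 bears a methyl group and a triple bond to N6; N6 carries a formal positive charge and is bonded to O5, which carries a formal negative charge. In the alkyne `[CH:8]#[C:4]COC`, the terminal carbon C8 bears one hydrogen and C4 bears a methoxymethyl group. The product `COC[c:4]1[cH:8][c:1](C)[n:6][o:5]1` is an isoxazole, a neutral five-membered ring with the ring atoms O5, N6, C1, C8 and C4. Two new bonds close this ring: C1-C8 joins the nitrile oxide carbon to the terminal alkyne carbon, and O5-C4 joins the oxygen to the alkyne carbon that bears the methoxymethyl group. C1-N6 and C8-C4 are triple bonds in the reactants and ring bonds in the product. Electronic energies in the gas phase are used throughout; reaction energies are differences between the separate, relaxed molecules of the two sides; the two levels differ in how the energy is computed, not in the structures: the geometries are those of B3LYP-D3(BJ)/def2-SVP. The reaction energy of this step is -82.6 kcal/mol at B3LYP-D3(BJ)/def2-SVP, -76.9 kcal/mol at B3LYP-D3(BJ)/def2-TZVP: the reaction energy shifts by +5.7 kcal/mol. In this class, with 231 steps counted, the shift has its median at +6.5 kcal/mol; +5.4 kcal/mol to +7.7 kcal/mol holds eight of ten; among those counted, this step lies inside that span. Given a further step of the class, the class's rule gives that step's reaction energy at B3LYP-D3(BJ)/def2-TZVP as the one at B3LYP-D3(BJ)/def2-SVP plus 6.5 kcal/mol, usually to within 1.2 kcal/mol, that span's farthest reach from its median; that margin is on the change of level alone. This step by the rule: -82.6 kcal/mol plus 6.5 kcal/mol comes to -76.1 kcal/mol, against -76.9 kcal/mol at B3LYP-D3(BJ)/def2-TZVP, a gap of 0.8 kcal/mol, inside the margin.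

How often such an estimate holds was counted on some computed cases of the class; for further cases it may hold less often.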